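`CC1(C)Cc2nc(NC3CCCC3)c(Cl)cc2[C:3](=[O:1])C1.[RuH:5]<-1<-2<-3<-4<-56(<-[NH2:4]CC[N]6S(=O)(=O)c6ccc(cc6)C)<-[cH]6[cH]1[cH]2[cH]5[cH]3[cH]64`

The organic partner is a ketone, with C3 double-bonded to O1. C3 belongs to a carbon ring that carries two methyl groups on one carbon, and that ring is fused to an aromatic ring holding a ring nitrogen, a chlorine and a cyclopentylamino group. The ketone has no bond to Ru5; it is drawn as a separate molecule from the ruthenium complex. Here is the step: `CC1(C)Cc2nc(NC3CCCC3)c(Cl)cc2[C:3](=[O:1])C1.[RuH:5]<-1<-2<-3<-4<-56(<-[NH2:4]CC[N]6S(=O)(=O)c6ccc(cc6)C)<-[cH]6[cH]1[cH]2[cH]5[cH]3[cH]64>>CC1(C)Cc2nc(NC3CCCC3)c(Cl)cc2[C@@H:3]([OH:1])C1.[Ru:5]<-1<-2<-3<-4<-56(<-[cH]7[cH]5[cH]1[cH]2[cH]4[cH]73)[N](CC[NH:4]6)S(c1ccc(C)cc1)(=O)=O`. The step is a transfer of two hydrogens, one from ruthenium and one from nitrogen, to a carbonyl group. The ligands of Ru5 at the start include benzene and a tosylated ethylenediamine, and H5 sits on Ru5 as well, while H4 sits on N4. The source of both geometries and energies is OrbMol v2, a neural network potential. Arrows in the drawing mark ligand atoms that lend electrons to the metal, and neighbouring carbons with arrows are held side-on as one unit. The two drawn molecules lie together as a single complex at the start and at the end. As drawn, C3-H5 and O1-H4 form, and Ru5-H5 and N4-H4 break.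

The forecaster had the structures, the type of step, the method and a remark on the start, but no number. The forecaster took the step for a concerted outer-sphere delivery, with H5 going as a hydride from Ru5 to C3 while the acidic H4 on N4 went to O1, and with no direct bond between ketone and metal. It expected hydride transfer to lead and the proton to follow late as O1 gained charge, giving a saddle point assisted by a strong hydrogen bond from N4 to O1. It judged the ketone a fairly poor acceptor, its carbonyl held in conjugation with the aromatic ring by the fused ring and fed with electron density by the amino group para to C3, while the chlorine and ring nitrogen withdrew only partly. It reasoned that contact between the aromatic ring on C3 and the benzene ligand would help the saddle point a little, and it expected a low barrier from a hydrogen-bonded minimum. It expected the overall energy to be slightly uphill, as the new carbon-hydrogen and oxygen-hydrogen bonds had to pay for the lost metal hydride and nitrogen-hydrogen bonds and the lost conjugation of the ketone, with the alcohol's hydrogen bond to the amide nitrogen giving part of that back. For the geometry, it judged that Ru5-H5 would stretch only in part while C3-H5 stayed long.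

OrbMol v2 was fitted to ωB97M-V/def2-TZVPD; a small network trained at this level on similar steps corrected the electronic energies. Zero-point energy is missing from the electronic energies, and a hydrogen moves in this step. The measure is gas-phase electronic energy, from the starting minimum. The path passes through a saddle point 24.4 kcal/mol above the start. The start is one located arrangement of the partners, in one conformer, which need not be the lowest. For the barrier the guess was 10.0 kcal/mol, 14.4 kcal/mol too low. The end lies 12.9 kcal/mol above the start. The forecast of 3.0 kcal/mol for end minus start lay 9.9 kcal/mol too low. The end carries a return barrier of 11.5 kcal/mol.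

At the transition state the hydride lies nearer to carbon than to the metal but still bridges both, and the proton is on the move. At the top of the barrier C3-H5 is 1.25 Å. For C3-H5 at the saddle the forecast came to 1.55 Å, 0.30 Å too long. Ru5-H5 stands at 1.85 Å at the top of the barrier. On Ru5-H5 in the transition structure the forecaster said 1.72 Å, which is 0.13 Å too short. At the top of the barrier N4-H4 stands at 1.21 Å, and O1-H4 is 1.28 Å at the top of the barrier. At the top of the barrier O1-C3 comes to 1.33 Å, and at the top of the barrier Ru5-N4 measures 2.08 Å. The angle Ru5-H5-C3 measures 146° at the top of the barrier, and the angle N4-H4-O1 is 164° at the top of the barrier. The aromatic ring on C3 faces the ring ligand of Ru5, and the opposite arrangement was not computed. No bond lengths are given for the start and the end, as too few were checked. A stop on the way, at an ion pair in which only the hydride has moved, is not ruled out by this method, and it would mean a second saddle point.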